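`[CH:1]#[N+:4][CH2-:8].N#CC[CH:7]=[CH2:2]>>N#CC[C@@H:7]1[CH2:8][N:4]=[CH:1][CH2:2]1`

`[CH:1]#[N+:4][CH2-:8].C1CC([CH:7]=[CH2:2])C1>>C1CC([C@H:7]2[CH2:8][N:4]=[CH:1][CH2:2]2)C1`

The two reactions drawn here belong to one class: read from left to right, each is a 1,3-dipolar cycloaddition of a nitrile ylide to an alkene.

The single change between the two structures is the group on C7, the substituted carbon of the alkene. The cyanomethyl member carries a cyanomethyl group at that position, a methylene unit bearing a cyano group; the cyclobutyl member carries a cyclobutyl group, attached through one ring carbon. The cyclobutyl group is a saturated ring of four carbons. The nitrile ylide is the same in both members: a chain of C1, N4 and C8, with a formal positive charge on N4 and a formal negative charge on C8. The other end of the alkene is the methylene carbon C2. In both members two bonds form, C1-C2 and C8-C7, while C1-N4 drops from a triple to a double bond and C2-C7 drops to a single bond. The varied group therefore sits directly on C7, an atom that gains a bond. Each product is an uncharged five-membered ring containing one nitrogen and a carbon-nitrogen double bond, with the varied group as its one substituent.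

The two barriers have the same kind of zero: the separated molecules; which barrier is the lower is said only for gaps over 1.0 kcal/mol; every barrier below is an electronic energy in the gas phase; each structure is the one optimised at B3LYP-D3(BJ)/def2-SVP, whatever the level of its energy. At B3LYP/def2-SVP the calculation gives 9.7 kcal/mol for the cyanomethyl member and 11.3 kcal/mol for the cyclobutyl member; between the two lies a gap of 1.6 kcal/mol, the cyanomethyl member being the lower. At B3LYP-D3(BJ)/def2-SVP, the cyanomethyl member has a barrier of 3.2 kcal/mol and the cyclobutyl member one of 5.0 kcal/mol: the cyanomethyl member has the lower barrier, by 1.8 kcal/mol. The cyanomethyl member's barrier moves by -6.5 kcal/mol from B3LYP/def2-SVP to B3LYP-D3(BJ)/def2-SVP, the cyclobutyl member's by -6.3 kcal/mol: the gap (the cyclobutyl member's barrier less the cyanomethyl member's) goes from +1.6 kcal/mol to +1.8 kcal/mol and so moves by 0.2 kcal/mol. Taking the counted pairs of the class together, 84 pairs of 96 reactions, a barrier's move has a median size of 6.9 kcal/mol, a gap's move one of 0.5 kcal/mol, and eight of ten gaps move by no more than 1.0 kcal/mol; 57 of the pairs have a gap that is called at B3LYP/def2-SVP: at B3LYP-D3(BJ)/def2-SVP the order is kept in 50 of these, turned round in none and too close to call in 7; this pair is among those counted. Should a further pair of this class come up, the gap at B3LYP/def2-SVP carries over to B3LYP-D3(BJ)/def2-SVP as it is, within 1.0 kcal/mol in eight cases of ten; the barriers themselves move at least twice as far: 6.9 kcal/mol in the median against 0.5 kcal/mol; how true either level is lies outside these numbers. Worked on this pair: a move of 0.2 kcal/mol, within the allowance of 1.0 kcal/mol; and the order stands: the lower barrier is the cyanomethyl member's at B3LYP/def2-SVP and at B3LYP-D3(BJ)/def2-SVP.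

How often such an estimate holds was counted on some computed cases of the class; for further cases it may hold less often.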